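`O=c1o[cH:9][cH:3][cH:2][c:6]1F.c1csc([C:1]#[CH:8])c1>>O=C1O[C@H:9]2[CH:3]=[CH:2][C@:6]1(F)[C:1](c1cccs1)=[CH:8]2`

`O=c1o[cH:9][cH:3][cH:2][c:6]1F.[CH:1]#[CH:8]>>O=C1O[C@H:9]2[CH:3]=[CH:2][C@:6]1(F)[CH:1]=[CH:8]2`

As drawn, from left to right, either reaction is a Diels-Alder reaction of a 2-pyrone with an alkyne.

The single change between the two structures is the group on C1: a 2-thienyl group in the 2-thienyl member, a hydrogen atom in the hydrogen member. C1 is itself a reacting atom, and the group sits directly on it. The 2-thienyl group is a five-membered thiophene ring, bound through the ring carbon next to sulfur, and none of its ring atoms is labelled. The second alkyne carbon, C8, carries a hydrogen atom in both members, and the alkyne of the hydrogen member is acetylene. The other partner is the same in both reactions: a fluorinated pyrone, a six-membered lactone ring. In this ring, C6 carries the fluorine and stands next to the carbonyl carbon, C9 carries a hydrogen atom and stands next to the ring oxygen, and C2 and C3 lie between them. The diene runs from C6 through C2 and C3 to C9. Two bonds form, C6-C1 and C9-C8, and none breaks as drawn. C1-C8 drops from a triple to a double bond, C6-C2 and C3-C9 each drop to a single bond, and C2-C3 rises to a double bond. Each product is a bicyclic lactone with C6 and C9 as bridgeheads. Three bridges join them: the lactone's carbonyl carbon and oxygen, the C2 and C3 pair, and the C1 and C8 pair. The fluorine stays on C6.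

All barriers here are electronic energies in the gas phase; no lower barrier is named where the two lie within 1.0 kcal/mol; the two barriers have the same kind of zero: the separated molecules; the energies at both levels rest on the geometries optimised at B3LYP-D3(BJ)/def2-SVP.

At B3LYP-D3(BJ)/def2-SVP the barrier is 13.7 kcal/mol for the 2-thienyl member and 17.4 kcal/mol for the hydrogen member; the gap is 3.7 kcal/mol, and the lower barrier is the 2-thienyl member's.

At B3LYP-D3(BJ)/def2-TZVP one finds a barrier of 17.8 kcal/mol for the 2-thienyl member and of 20.5 kcal/mol for the hydrogen member: the two lie 2.7 kcal/mol apart, and the 2-thienyl member has the lower barrier.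

Between B3LYP-D3(BJ)/def2-SVP and B3LYP-D3(BJ)/def2-TZVP the two barriers move by +4.1 kcal/mol (the 2-thienyl member) and +3.1 kcal/mol (the hydrogen member); taken as the hydrogen member's barrier less the 2-thienyl member's, the gap is +3.7 kcal/mol at B3LYP-D3(BJ)/def2-SVP and +2.7 kcal/mol at B3LYP-D3(BJ)/def2-TZVP, a move of 1.0 kcal/mol.

For the 533 pairs counted in this class, which 315 reactions make up, a gap moves by 0.5 kcal/mol in the median where a barrier moves by 3.7 kcal/mol (sizes alone), and by 1.0 kcal/mol or less in eight pairs of ten; 344 of the pairs have a gap that is called at B3LYP-D3(BJ)/def2-SVP: at B3LYP-D3(BJ)/def2-TZVP the order is kept in 296 of these, turned round in none and too close to call in 48; the count takes in this pair too.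

Turning to a further pair of the class, carry the gap over from B3LYP-D3(BJ)/def2-SVP to B3LYP-D3(BJ)/def2-TZVP unchanged and allow 1.0 kcal/mol, which covers eight cases of ten; a single barrier is another matter: its median move, 3.7 kcal/mol, is at least twice the gap's, 0.5 kcal/mol; how true either level is lies outside these numbers.

This pair's own move of the gap, 1.0 kcal/mol, lies within the 1.0 kcal/mol that covers eight cases of ten; and the order stands: the lower barrier is the 2-thienyl member's at B3LYP-D3(BJ)/def2-SVP and at B3LYP-D3(BJ)/def2-TZVP.

How often such an estimate holds was counted on some computed cases of the class; for further cases it may hold less often.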